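At the reactant end of the path there are two partners, and the drawing gives the whole step with labels on the reacting atoms: `CC[C:2][O:8]C.C1CC1[SiH3:3]>>CC[C@H:2]([O:8]C)[SiH2:3]C1CC1`. As drawn, from left to right, this step is an insertion of a singlet carbene into the Si-H bond of a hydrosilane.

The left partner is built around C2. This carbon is bonded to an ethyl group and to O8, and as drawn it has just those two bonds. O8 carries a methyl group on its other side. The right partner contains a ring of three carbons. Its silicon, Si3, is bonded to that ring and bears three hydrogens, and H3 is one of them.

Across the arrow, C2 has four neighbours: the ethyl group, O8, Si3 and the former H3. These are four different groups, so C2 is a stereocentre in the drawn product. Si3 ends up bonded to the ring, to C2 and to two hydrogens. C2-Si3 forms, C2-H3 forms and Si3-H3 breaks. C2 is the carbon in both new bonds, and H3 changes its partner from Si3 to C2. The ring, the ethyl group and the methyl group appear unchanged on both sides.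

For all that comes, unless something else is named, barriers are counted from the complex of the two partners and given in electronic energy, in the gas phase, at B3LYP-D3(BJ)/def2-SVP. Throughout, bond orders are Wiberg bond orders in the IAO basis and charges are IAO charges.

Take the distances from C2 to Si3 and to H3, and the bond that holds H3 on Si3. Once 2% of the stretch of the path in which the bonds change lies behind, the electronic energy at B3LYP-D3(BJ)/def2-SVP in the gas phase has come to 1.5 kcal/mol above the complex of the two partners; C2-Si3 measures 2.82 Å (bond order 0.12), C2-H3 measures 2.50 Å (0.03), Si3-H3 measures 1.50 Å (0.92). The path runs in two stages through a single transition state, with no minimum between them.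

Where on the way does the transition state lie? The transition state lies at 60% of the stretch of the path in which the bonds change.

How high does the climb go? The calculation arrives at a barrier that comes to 3.6 kcal/mol in electronic energy above the complex of the two partners at B3LYP-D3(BJ)/def2-SVP in the gas phase. Beside it stands a barrier that comes to 4.6 kcal/mol in electronic energy above the complex of the two partners at ωB97M-V/def2-TZVP//B3LYP-D3(BJ)/def2-SVP in the gas phase.

How far have the three bonds moved in order at that saddle point? The three forming and breaking bonds have made 30% of their change in bond order at the transition state, on average: by that measure (under 40% early, over 60% late) it is early; where it lies on the way, in per cent of the stretch, is another measure.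

Which of them stands furthest along there? At the transition state, C2-Si3 is further along than C2-H3, and at the transition state, Si3-H3 is less advanced than C2-Si3. At the transition state, Si3-H3 and C2-H3 are about equally far along.

Now look at C2-Si3, C2-H3 and Si3-H3 at the saddle point itself. Once 60% of the stretch of the path in which the bonds change lies behind, the electronic energy at B3LYP-D3(BJ)/def2-SVP in the gas phase has come to 3.6 kcal/mol above the complex of the two partners; C2-Si3 measures 2.18 Å (bond order 0.45), C2-H3 measures 2.04 Å (0.17), Si3-H3 measures 1.55 Å (0.73). The point at 60% of that stretch is not the path's end: its energy stands 64.6 kcal/mol above the minimum at the product end of the path. The step as a whole has a reaction energy that comes to -61.0 kcal/mol in electronic energy between the minima at the two ends of the path at B3LYP-D3(BJ)/def2-SVP in the gas phase.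

Do the three bonds change together or one after the other? Along the path C2-Si3 changes before C2-H3, and along the path Si3-H3 and C2-H3 change together.

Where in the stretch does each of them reach its halfway mark? C2-Si3 is half changed at 60% of the stretch of the path in which the bonds change; C2-H3 is half changed at 79% of that stretch; Si3-H3 is half changed at 76% of that stretch.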